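`O=[C:5]=[CH:1]Br.CCOC[CH:3]=[O:8]`

Bonds to make: C1-C3 forms and C5-O8 forms. Along with them, C1-C5 drops to a single bond and C3-O8 drops to a single bond. Both of those connections survive in the product, so no pair of atoms bonded at the start ends up apart. The whole change as labelled: `O=[C:5]=[CH:1]Br.CCOC[CH:3]=[O:8]>>CCOC[C@@H:3]1[C@H:1](Br)[C:5](=O)[O:8]1`.

One reactant is bromoketene, `O=[C:5]=[CH:1]Br`. C5 is the central ketene carbon, double-bonded to C1 on one side and to its own unlabelled oxygen on the other. C1 is the end carbon, and it carries the bromine and one hydrogen. The bromine therefore sits directly on a reacting atom.

The other reactant is ethoxyacetaldehyde, `CCOC[CH:3]=[O:8]`. C3 is the formyl carbon, double-bonded to O8 and carrying one hydrogen. Its remaining neighbour is a methylene carbon, and that methylene holds the ethoxy group through the ether oxygen. So the ethoxy group does not sit on C3 itself: the methylene carbon stands between them.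

The product is `CCOC[C@@H:3]1[C@H:1](Br)[C:5](=O)[O:8]1`, a beta-lactone. Its ring has four members, three carbons and one oxygen. Going round it, the atoms run C3, C1, C5, O8. C1 is now a ring carbon that still holds its bromine and its hydrogen. C5 is the lactone carbonyl carbon and keeps the ketene's oxygen as its exocyclic double-bonded oxygen. O8, the former aldehyde oxygen, is the ring oxygen. C3 keeps its hydrogen and now carries the whole ethoxymethyl chain as a side group on the ring, with that chain unchanged. C1 and C3 are both stereocentres in the product as drawn.

A card of this reaction's class is counted over 30 reactions that we have computed ourselves, each with a path that joins its two ends; each is, as drawn, a [2+2] cycloaddition of a ketene with a carbonyl compound to a beta-lactone; all of them pair a monosubstituted ketene with an aliphatic aldehyde, vary in the group on the ketene's end carbon and in the group on the methylene carbon beside the formyl group, and have a halogen and a group bound through O, N, S or Se as their varied groups. The level is ωB97M-V/def2-TZVP//B3LYP-D3(BJ)/def2-SVP in the gas phase, the energies are electronic, and a barrier counts from the separated molecules. The card's median barrier is 16.5 kcal/mol, and eight of ten of its barriers lie between 10.9 kcal/mol and 19.7 kcal/mol. Tried on its own members, each left out in turn, the median of the others misses the calculated barrier by 3.2 kcal/mol on the mean; 40% of these estimates lie within two kcal/mol. This reaction's own estimate, made without it, is 16.2 kcal/mol. Computed for this reaction itself, the barrier is 21.7 kcal/mol. Among the card's barriers this one lies over the upper end of the span that holds eight of ten. The estimate is 5.5 kcal/mol too low; this miss is larger than the card's mean error, 3.2 kcal/mol. At the saddle point, C1-C3 measures 2.22 Å to 2.50 Å in eight of ten of the card's reactions, 2.35 Å by the card's estimate and 2.40 Å in the calculation; C5-O8 measures 1.63 Å to 1.90 Å in eight of ten of the card's reactions, 1.79 Å by the card's estimate and 1.73 Å in the calculation. By how far its bonds have changed, this is an early transition state.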